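Groups at the reacting atoms, as drawn in `[CH2:6]=[S+:1][O-:2].c1ccc([C:8]#[CH:4])nc1>>c1ccc([C:8]2=[CH:4][CH2:6][S:1][O:2]2)nc1`: C8 carries a pyridyl group, joined through the ring carbon next to the ring nitrogen; C4 is the terminal alkyne carbon and bears one hydrogen; C6 is a methylene end with two hydrogens. As drawn, from left to right, this step is a 1,3-dipolar cycloaddition of a sulfine (a thiocarbonyl oxide) to an alkyne. On the left stand two molecules. The sulfine `[CH2:6]=[S+:1][O-:2]` has a formal plus charge on S1 and a formal minus charge on O2, and its chain of three heavy atoms has C6 and O2 as its ends. The alkyne `[CH:4]#[C:8]c1ccccn1` is an ethynylpyridine, with C8 and C4 joined by the triple bond. On the right stands one molecule, `[CH:4]1=[C:8](c2ccccn2)[O:2][S:1][CH2:6]1`, drawn neutral, with a five-membered ring that runs C8, C4, C6, S1, O2 and back to C8. Two bonds form: C6-C4 joins the methylene end to the terminal alkyne carbon, and O2-C8 joins the oxygen to the alkyne carbon that bears the pyridyl group. No bond is gone outright as drawn: C6-S1 drops to a single bond, and C4-C8, triple on the left, is double on the right. Electronic energies in the gas phase are used throughout; by reaction energy is meant the difference between the separate, relaxed molecules of the two sides; only the level of the energy changes: the geometries are those of B3LYP-D3(BJ)/def2-SVP. For this step the calculation gives a reaction energy of -70.1 kcal/mol at B3LYP-D3(BJ)/def2-SVP and of -56.3 kcal/mol at ωB97M-V/def2-TZVP; that is a shift of +13.8 kcal/mol. Among the 679 steps counted for this class, the median shift is +11.6 kcal/mol and eight of ten fall between +9.0 kcal/mol and +13.7 kcal/mol; this step is among those counted and lies over that span. For a further step of this class, the class's rule gives its reaction energy at ωB97M-V/def2-TZVP as the one at B3LYP-D3(BJ)/def2-SVP plus 11.6 kcal/mol, give or take 2.6 kcal/mol, as far as that span reaches from the median; the margin tells how well the one level can stand in for the other in this class, not how accurate either is. This step by the rule: -70.1 kcal/mol plus 11.6 kcal/mol comes to -58.5 kcal/mol; the value computed at ωB97M-V/def2-TZVP is -56.3 kcal/mol; 2.2 kcal/mol apart, inside the margin; since the margin is the span's longer side, a step beyond the end nearer the median can still lie inside it.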